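What would somebody think on first seeing `[H]/N=[CH:8]\[N:3]=C` beside `N[C:5]#[N:9]`? The forecaster pictured a four-centre exchange between the cyano group and one carbon-nitrogen single bond of the other reactant. It reasoned that N3 would use its lone pair to attack C5, that N9 would swing onto C8, and that the old link between C8 and N3 would give way.

What do the drawn structures themselves say? In the reactants C8 is bonded to N3, and C5 is joined to N9 by a triple bond. In the product `[H]/N=[CH:8]\[N:9]=[C:5](\N)[N:3]=C` the two reactants have become one molecule. C5-N3 forms, N9-C8 forms, and C8-N3 breaks. The four reacting atoms N3, C5, N9 and C8 make up a ring of four at the saddle point.

Which of the two new bonds should be the shorter one at the saddle point? The forecaster reasoned that the amino group on C5 would push its lone pair toward the cyano carbon and would steady positive character arising there. It therefore expected C5-N3 to be the more advanced new bond and N9-C8 to be still long. The forecaster thought that C8 would accept N9 while the old bond stretched.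

Where between the two sides would the saddle point lie? The forecaster expected the old bond to be stretched but unbroken, and it concluded that the transition state would be central.

How high should the barrier be? The forecaster argued that a ring of four would align the nitrogen lone pairs poorly for both contacts at once, and that no ionic leaving group would be released. From these reasons it guessed its barrier.

What does the geometry look like? The calculation gives C5-N3 at 1.46 Å and N9-C8 at 1.97 Å and C8-N3 at 1.64 Å at the transition state.

How are bond orders and charges meant? For what comes next, the charges are IAO charges and the bond orders are of Wiberg's kind, in the IAO basis, at B3LYP-D3(BJ)/def2-SVP on the data set's geometries. The calculation gives a bond order of 0.90 for C5-N3 at the transition state, a bond order of 0.41 for N9-C8 and a bond order of 0.68 for C8-N3. The former triple bond shows a bond order of 1.87 for C5-N9.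

How far has each bond changed? On the two new bonds: C5-N3 has made 84% of its change in bond order, and N9-C8 has made 36% of its change in bond order. On the old bond: C8-N3 has made 40% of its change in bond order. On the whole set: on average the three forming and breaking bonds stand at 53% of their change in bond order. The calculation also gives a synchronicity of 0.71 at the transition state.

Where does the charge sit in the ring? The calculation finds C5 with a charge of 0.29 e at the transition state and N9 with a charge of -0.43 e. The other two ring atoms appear as C8 with a charge of 0.16 e and N3 with a charge of -0.07 e.

How are the energies counted? Throughout, barriers are counted from the separate reactants, each as the data set optimised it on its own; unless something else is named they are given in electronic energy, in the gas phase, at B3LYP-D3/TZVP. The RGD1 data set gives the energies, at B3LYP-D3/TZVP; ours, on the set's geometries, are the bond orders and charges, at B3LYP-D3(BJ)/def2-SVP; the set assigned the saddle point to this reaction with a trained classifier, and it reports no path followed from it at a DFT level.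

How high is the climb? The calculation gives a 45.9 kcal/mol barrier in electronic energy at B3LYP-D3/TZVP in the gas phase (above the separate reactants, each as the data set optimised it on its own). For the two sides it gives a reaction energy of -19.4 kcal/mol in electronic energy at B3LYP-D3/TZVP in the gas phase (between the molecules of the two sides, each as the data set optimised it on its own). The way back has a 65.2 kcal/mol reverse barrier in electronic energy at B3LYP-D3/TZVP in the gas phase (above the product as the data set optimised it on its own).

What became of each item? On the bond to the cyano carbon: the blind forecast of 1.60 Å for C5-N3 at the transition state is 0.14 Å longer than the calculated value and counts as a hit. On the bond to C8: the forecast of 1.80 Å for N9-C8 is 0.17 Å shorter than the calculated value. On the place of the saddle point: the blind forecast that the transition state would be central holds: the transition state is central. On the height: the blind forecast of 36.0 kcal/mol for the barrier in electronic energy at B3LYP-D3/TZVP in the gas phase (above the separate reactants, each as the data set optimised it on its own) lies 9.9 kcal/mol under the calculated value.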